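`[CH:2]#[N+:7][CH2-:5].C[C:8]#[C:4]c1ccoc1>>C[C:8]1=[C:4](c2ccoc2)[CH2:5][N:7]=[CH:2]1`

`Fc1ccc([C:2]#[N+:7][CH2-:5])cc1.C[C:8]#[C:4]c1ccoc1>>C[C:8]1=[C:4](c2ccoc2)[CH2:5][N:7]=[C:2]1c1ccc(F)cc1`

Each of the two reactions drawn here, read from left to right, is a 1,3-dipolar cycloaddition of a nitrile ylide to an alkyne.

Both reactions use the same alkyne: C8 carries a methyl group, C4 carries a furan ring joined through a ring carbon that is not bonded to the ring oxygen, and C8-C4 is a triple bond. Both also use a nitrile ylide built on the chain C2, N7, C5. N7 bears a formal positive charge, and C5, a methylene end, bears a formal negative charge. In the hydrogen member and in the 4-fluorophenyl member alike, two new bonds form, C2-C8 and C5-C4, and no bond breaks as drawn. C8-C4 is a double bond in the product, and the carbon-nitrogen triple bond of the ylide is a carbon-nitrogen double bond there. The one changed group stands on C2, an atom that takes part in the new bond C2-C8. The hydrogen member has a hydrogen atom on C2. The 4-fluorophenyl member has a benzene ring bonded to C2 through one ring carbon, with the fluorine on the ring carbon opposite that one. Each product contains a five-membered ring of four carbons and one nitrogen. Its atoms run C2, C8, C4, C5, N7, with the methyl group on C8, the furan ring on C4 and the member's own group on C2.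

The numbers compared are electronic energies at B3LYP-D3(BJ)/def2-SVP; the two barriers have the same kind of zero: the separated molecules; gaps of 1.0 kcal/mol or less are left uncalled; the energies in both media rest on the geometries optimised in the gas phase.

The hydrogen member's barrier stands at 9.4 kcal/mol and the 4-fluorophenyl member's at 8.4 kcal/mol in the gas phase; with 1.0 kcal/mol between the two, the barriers are too close to call.

In a conductor-like polarizable continuum model of toluene the calculation gives 10.7 kcal/mol for the hydrogen member and 9.4 kcal/mol for the 4-fluorophenyl member; the gap is 1.3 kcal/mol, and the lower barrier is the 4-fluorophenyl member's.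

With the change of medium the hydrogen member's barrier moves by +1.3 kcal/mol and the 4-fluorophenyl member's by +1.0 kcal/mol; taken as the 4-fluorophenyl member's barrier less the hydrogen member's, the gap is -1.0 kcal/mol in the gas phase and -1.3 kcal/mol in the conductor-like model of toluene, a move of 0.3 kcal/mol.

Taking the counted pairs of the class together, 136 pairs of 153 reactions, barriers move by 1.0 kcal/mol in the median, gaps by 0.3 kcal/mol, each taken without its sign; in eight of ten pairs the gap moves by 0.5 kcal/mol at most; among the 99 pairs with a called gap in the gas phase the order is the same in the conductor-like model of toluene for 94, the other way round for none and too close to call for 5; this pair is one of those counted.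

As for a further pair of this class, the gap in the conductor-like model of toluene is usually found within 0.5 kcal/mol of the gap in the gas phase; a barrier by itself moves by 1.0 kcal/mol in the median, at least twice as far as a gap (0.3 kcal/mol); these numbers leave aside how near the continuum model comes to the truth.

For this pair the gap's move is 0.3 kcal/mol: within the 0.5 kcal/mol that covers eight cases of ten; and an order that cannot be called in the gas phase is called in the conductor-like model of toluene: the lower barrier is the 4-fluorophenyl member's.

How often such an estimate holds was counted on some computed cases of the class; for further cases it may hold less often.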